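`Fc1ccccc1[C@@H:9]([CH3:5])[O:1][CH:6]=[O:7]>>Fc1ccccc1[CH:9]=[CH2:5].[O:1]=[CH:6][OH:7]`

`O=C(C(F)(F)F)[C@H:9]([CH3:5])[O:1][CH:6]=[O:7]>>O=C(C(F)(F)F)[CH:9]=[CH2:5].[O:1]=[CH:6][OH:7]`

Taken from left to right as drawn, the one reaction is an ester pyrolysis (syn elimination of an acid from a carboxylic or carbonic ester) and so is the other.

The single change between the two structures is the group on C9: a 2-fluorophenyl ring in the 2-fluorophenyl member, a trifluoroacetyl group in the trifluoroacetyl member. On the left-hand side of each reaction stands one molecule, a formate ester, in which C9 carries that group, a hydrogen, the methyl carbon C5 and the ester oxygen O1; O1 is bonded to the formyl carbon C6, and C6 to the carbonyl oxygen O7. On the right-hand side stand two molecules: an alkene with C5 and C9 as its double-bonded carbons, and formic acid, the same in both reactions. The new bond is H5-O7. H5-C5 and C9-O1 break. C5-C9 rises to a double bond, O1-C6 rises to a double bond, and C6-O7 drops to a single bond. On both sides the changed group sits directly on C9, one of the atoms whose bonds change. In the 2-fluorophenyl member a ring carbon is bonded to C9, and the fluorine stands further off, on the adjacent ring carbon. In the trifluoroacetyl member the carbonyl carbon is bonded to C9, and the three fluorines stand further off, on the carbon next to it.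

One definition serves both members: right-hand side less left-hand side, taken between the separate, relaxed molecules of the two sides; two reaction energies within 1.0 kcal/mol of each other are too close to call; otherwise the more negative one is named as the lower; reactants and products keep their gas-phase structures, and the solvent model is applied to these in a single-point calculation; only the medium changes; the reaction energies stay electronic and at B3LYP-D3(BJ)/def2-SVP. In the gas phase, 19.6 kcal/mol is computed as the reaction energy of the 2-fluorophenyl member, 17.9 kcal/mol as that of the trifluoroacetyl member; the two differ by 1.7 kcal/mol, with the trifluoroacetyl member the lower. In a conductor-like polarizable continuum model of acetonitrile the 2-fluorophenyl member shows a reaction energy of 16.1 kcal/mol, the trifluoroacetyl member one of 14.3 kcal/mol; the two differ by 1.8 kcal/mol, with the trifluoroacetyl member the lower. Run the trifluoroacetyl member's reaction forwards and the 2-fluorophenyl member's backwards, on paper: the energy of that exchange is the trifluoroacetyl member's reaction energy less the 2-fluorophenyl member's. Between the gas phase and the conductor-like model of acetonitrile the shifts in reaction energy are -3.5 kcal/mol for the 2-fluorophenyl member, -3.6 kcal/mol for the trifluoroacetyl member; the difference between the two changes by 0.1 kcal/mol, from -1.7 kcal/mol to -1.8 kcal/mol. For this class the count runs over 156 pairs, which draw on 168 reactions: the median sizes are 2.9 kcal/mol for the shift of a reaction energy and 0.3 kcal/mol for the change of a difference; in eight pairs out of ten the change stays at 0.6 kcal/mol or less; ranking is possible in the gas phase for 87 pairs: in the conductor-like model of acetonitrile the ranking comes out the same in 75, opposite in none, too close to call in 12; this pair was itself counted. If a further pair from the class is to be judged, take the difference in the conductor-like model of acetonitrile to be its value in the gas phase: within 0.6 kcal/mol of that value eight times out of ten; the lower member stays the lower in 75 of 87 pairs that can be ranked; one reaction energy alone shifts by 2.9 kcal/mol in the median, at least double the 0.3 kcal/mol of a difference; the 0.6 kcal/mol reflects how the differences scatter, not how accurate the continuum model is. This pair: a change of 0.1 kcal/mol in the difference, within the 0.6 kcal/mol that covers eight pairs in ten; the trifluoroacetyl member stays the lower member, in the gas phase and in the conductor-like model of acetonitrile.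

How often such an estimate holds was counted on some computed cases of the class; for further cases it may hold less often.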